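At the reactant end of the path, before any bond has started to change, two separate molecules are present. The step as drawn is `[CH:8]#[N+:6][CH2-:1].CC(=O)N(C)[C:4](C)=[CH2:3]>>CC(=O)N(C)[C@@:4]1(C)[CH2:1][N:6]=[CH:8][CH2:3]1`. The step drawn here, read from left to right, is a 1,3-dipolar cycloaddition of a nitrile ylide to an alkene.

The ylide is `[CH:8]#[N+:6][CH2-:1]`, a chain of three heavy atoms. C8 is a carbon with one hydrogen, joined by a triple bond to N6. N6 bears a formal positive charge and is joined by a single bond to C1, a methylene carbon with a formal negative charge. The two ends of this chain are C8 and C1, and each carries hydrogen as its only substituent.

The alkene is `CC(=O)N(C)[C:4](C)=[CH2:3]`. Its double bond runs from C3, a terminal methylene carbon with two hydrogens, to C4, which has no hydrogen. C4 carries two groups: a methyl group and an amide nitrogen. That nitrogen holds a methyl group of its own and an acetyl group. The two ends of the alkene therefore differ as drawn: C3 bears hydrogen alone, and C4 bears a carbon and a nitrogen.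

Two bonds form between the molecules. The new bond C8-C3 joins the end of the ylide with one hydrogen to the terminal methylene of the alkene. The new bond C1-C4 joins the methylene end of the ylide to the substituted carbon of the alkene. C3-C4 drops to a single bond. No connection between atoms is lost in the drawing: C1 stays attached to N6, C3 stays attached to C4, and no hydrogen moves.

The product is `CC(=O)N(C)[C@@:4]1(C)[CH2:1][N:6]=[CH:8][CH2:3]1`. It holds a five-membered ring of four carbons and one nitrogen, and it carries no formal charge. Going round the ring from C4, the atoms run C1, N6, C8, C3 and back to C4. The triple bond at N6 appears here as a double bond to C8, and C8 keeps its hydrogen. C1 and C3 are ring methylene carbons, one on either side of C4. The neighbours of C4 are C1, C3, the methyl carbon and the amide nitrogen. The methyl group on C4 and the whole amide unit pass into the product as drawn.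

A bond's progress is the share made of its change in Wiberg bond order from end to end of the path; the energies, electronic, in the gas phase, at B3LYP-D3(BJ)/def2-SVP, count from the complex of the two partners. The step has a barrier of 15.8 kcal/mol and a reaction energy of -57.7 kcal/mol. The saddle point in numbers: C8-C3 2.31 Å (bond order 0.30) and C1-C4 2.53 Å (bond order 0.24). On the mean the two forming bonds have come 27% of their way at the saddle point; the 166 steps of its class computed alike show a median of 23%, eight of ten between 17% and 27%: this step lies at the upper edge of that span. Halved at the median of their reaction energies, -61.9 kcal/mol, these steps show a median of 22% at the saddle points of the more downhill half and of 24% in the other half: in this class the bonds have come less far at the saddle points of the more downhill steps; this step is of the less downhill half. The 87 classes computed alike, cut in three by their median reaction energies: in the most downhill third (-107.9 kcal/mol to -31.5 kcal/mol) the classes' saddle points lie at a median of 27%, in the middle third at 39%, in the third at the uphill end (-9.5 kcal/mol to +39.7 kcal/mol) at 51%; this step's class, at -61.9 kcal/mol, is of the first third; for related steps textbooks know this direction, the more downhill the earlier the saddle point, as the Hammond postulate. For steps of this kind the more reliable ωB97M-V/def2-TZVP puts the reaction energy about 8 kcal/mol lower than B3LYP-D3(BJ)/def2-SVP does, which would make it about -66 kcal/mol for this step. At ωB97M-V/def2-TZVP the median reaction energy for this step's class would be about -70 kcal/mol in place of -61.9 kcal/mol.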